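The question is which bonds change in `O=[N+]([O-])c1cccc(-c2ccc[c:7]([N:9]=[N+:4]=[N-:1])[n:8]2)c1>>O=[N+]([O-])c1cccc(-c2ccc[c:7]3[n:9][n:4][n:1][n:8]23)c1` and how high the barrier of this step is.

One new bond has to be made, N8-N1, and no bond of the drawn skeleton has to be broken. C7-N9 gains double-bond character, and N4-N1 changes in bond order. The reactant is a pyridine whose ring nitrogen is N8. Both carbons next to N8 bear a substituent: C7 carries the azido group, bound through N9, and the other carbon carries a phenyl ring with a nitro group in the meta position. The azido group is a chain of three nitrogens, N9, N4 and N1, drawn with a formal positive charge on N4 and a formal negative charge on the terminal N1. N9 is bound to C7 and C7 is bound to N8, so the terminal N1 and the ring nitrogen N8 are the two ends of a chain of five atoms. Joining those ends closes a new ring of five atoms, made of C7 and the four nitrogens N8, N9, N4 and N1. This ring is a tetrazole, and it shares C7 and N8 with the six-membered ring. N1 has one neighbour in the reactant and two in the product; N8 has two neighbours in the reactant and three in the product. The formal charges of the azido group are gone in the drawn product. The nitro group keeps its own drawn charges, and no bond of the phenyl ring or the nitro group changes. Nothing enters or leaves, so the product is an isomer of the reactant. The step is one molecule closing on itself, and the open question is the height of its barrier.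

Each number in a solvent rests on single points at the gas-phase geometries, in electronic energy at B3LYP-D3(BJ)/def2-SVP, and is set against the gas phase; the barrier is counted from the minimum at the reactant end of the path; up to 0.5 kcal/mol counts as about the same. In the calculation, this ring closure has a barrier of 21.4 kcal/mol in the gas phase. In acetonitrile the conductor-like model lowers the barrier by 1.4 kcal/mol and SMD lowers it by 2.2 kcal/mol. In toluene the conductor-like model lowers the barrier by 0.7 kcal/mol and SMD lowers it by 1.3 kcal/mol. Acetonitrile leaves the barrier 0.7 kcal/mol below where toluene leaves it, both in the conductor-like model.

Charges are IAO charges. The labelled atoms are the ring nitrogen N8, the ring carbon C7 and the three azido nitrogens N9, N4 and N1, and the bonds that change at them are N8-N1, which forms, C7-N9, which gains double-bond character, and N4-N1, which changes in bond order. The labelled atoms bear 0.38 e less charge, whatever its sign, at the transition state than at the reactant end of the path. In every 100 steps computed alike whose labelled atoms bear over 0.10 e less charge, signs aside, at the transition state, acetonitrile in the conductor-like model lowers the barrier in 31, raises it in 33 and leaves it about the same in 36: this step belongs to the 31 with the lower barrier; in SMD acetonitrile lowers this step's barrier.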